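At the reactant end of the path two molecules stand apart, still unconnected, and the labelled reaction gives the whole change: `COC(=O)[N-:6][N+:5](C)=[CH2:2].FC(F)[C:9]#[CH:3]>>COC(=O)[N:6]1[N:5](C)[CH2:2][CH:3]=[C:9]1C(F)F`. The left-hand species is a short chain of heavy atoms. N6 carries a formal negative charge and bears the methoxycarbonyl group. Its neighbour N5 carries a formal positive charge, bears a methyl group and is joined to the methylene carbon C2 by a double bond. The right-hand species has a carbon-carbon triple bond between C3 and C9. C3 is the terminal carbon and carries one hydrogen, while C9 carries the difluoromethyl group.

The product holds a five-membered ring of two nitrogen atoms and three carbon atoms. Going round it from N6, one meets N5, C2, C3 and C9, and C9 is bonded to N6 again. Reading the two sides against each other, two bonds form: C2-C3 joins the methylene carbon to the terminal carbon, and N6-C9 joins the negatively charged nitrogen to the carbon bearing the difluoromethyl group. C2-N5 is double on the left and single on the right, so it drops to a single bond. C3-C9 is triple on the left and double in the ring. The formal charges on N5 and N6 are absent from the product, and the methyl, methoxycarbonyl and difluoromethyl groups stay on the atoms that bear them.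

As drawn, from left to right, this step is a 1,3-dipolar cycloaddition of an azomethine imine to an alkyne.

From here on, the level is B3LYP-D3(BJ)/def2-SVP in the gas phase, the energies are given in electronic energy and a barrier is counted from the complex of the two partners, unless something else is named. The charges are IAO charges and the bond orders are of Wiberg's kind, in the IAO basis.

Where on the path does the transition state lie? The transition state lies at 33% of the stretch of the path in which the bonds change. The atoms to look at there are the pairs C2 with C3 and N6 with C9. In the calculation, 33% into the stretch of the path in which the bonds change, the electronic energy at B3LYP-D3(BJ)/def2-SVP in the gas phase stands at 7.9 kcal/mol above the complex of the two partners; C2-C3 is 2.24 Å long (bond order 0.30), N6-C9 is 2.33 Å long (0.22). How far along in their change do the forming bonds stand at this saddle point? At the transition state the two forming bonds stand, on average, at 25% of their change in bond order; under 40% counts as early and over 60% as late, so it is early; the per cent of the stretch measures something else, the place on the way.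

How high is the barrier? The calculation gives a barrier of 7.9 kcal/mol in electronic energy above the complex of the two partners at B3LYP-D3(BJ)/def2-SVP in the gas phase. Beside it stands a barrier of 10.7 kcal/mol in electronic energy above the complex of the two partners at ωB97M-V/def2-TZVP//B3LYP-D3(BJ)/def2-SVP in the gas phase. The path has a single stage.

Then C2, C3, N6 and C9 are looked at once more. On the computed path, 97% into the stretch of the path in which the bonds change, the electronic energy at B3LYP-D3(BJ)/def2-SVP in the gas phase stands at 42.1 kcal/mol below the complex of the two partners; C2-C3 is 1.54 Å long (bond order 0.99), N6-C9 is 1.55 Å long (0.95). From the point at 97% of that stretch the energy has 18.3 kcal/mol yet to fall to the minimum at the product end of the path. The step has a -60.4 kcal/mol reaction energy in electronic energy between the minima at the two ends of the path at B3LYP-D3(BJ)/def2-SVP in the gas phase.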